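The case can be read from the groups on the atoms that react. The diazo compound is `C[CH:4]=[N+:3]=[N-:1]`: C4 carries a methyl group and one hydrogen and is joined to N3, and N3 is joined to the terminal N1. The formal charges sit on the two nitrogens, positive on N3 and negative on N1. The alkyne is `CO[C:6]#[CH:9]`: C6 carries the methoxy group through its oxygen, and C9, the other alkyne carbon, carries one hydrogen. Neither N1 nor N3 carries a substituent. The whole reaction as drawn is `C[CH:4]=[N+:3]=[N-:1].CO[C:6]#[CH:9]>>CO[C:6]1=[CH:9][N:1]=[N:3][C@@H:4]1C`.

The step drawn here, read from left to right, is a 1,3-dipolar cycloaddition of a diazo compound to an alkyne.

The structures fix the bonds. Two bonds form: C4-C6 joins the carbon bearing the methyl group to the carbon bearing the methoxy group, and N1-C9 joins the terminal nitrogen to the carbon bearing the hydrogen. The ring of the drawn product `CO[C:6]1=[CH:9][N:1]=[N:3][C@@H:4]1C` has five atoms. In it, C4-N3 drops to a single bond, C6-C9 is drawn as a double bond where the alkyne has a triple bond, and the formal charges of N3 and N1 are gone. C4 is then a ring carbon with its methyl group and its hydrogen. The methoxy group stays on C6 and the hydrogen stays on C9.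

Two conventions apply from here on. Unless something else is named, an energy here is an electronic energy at B3LYP-D3(BJ)/def2-SVP in the gas phase and a barrier is counted from the complex of the two partners. Likewise, bond orders are Wiberg bond orders in the IAO basis and charges are IAO charges.

Where does the transition state lie? 27% of the stretch of the path in which the bonds change lies before the transition state. Judged by how far the bond changes have come at the transition state, 23% on average (under 40% early, over 60% late), the transition state is early; the per cent of the stretch says where it lies on the way, which is another measure. The path has a single stage.

The atoms to look at there are C4 and C6, and N1 and C9. How long are the two forming contacts at that place, what bond orders do they have, and how high is the energy? The point at 27% of the stretch of the path in which the bonds change has an electronic energy at B3LYP-D3(BJ)/def2-SVP in the gas phase of 13.2 kcal/mol above the complex of the two partners, with 2.20 Å for C4-C6 (bond order 0.28), 2.48 Å for N1-C9 (0.21).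

How high is the barrier of the step? The calculation gives a 13.2 kcal/mol barrier at B3LYP-D3(BJ)/def2-SVP in the gas phase, in electronic energy, above the complex of the two partners. Beside it stands a 14.9 kcal/mol barrier at ωB97M-V/def2-TZVP//B3LYP-D3(BJ)/def2-SVP in the gas phase, in electronic energy, above the complex of the two partners.

Then C4-C6 and N1-C9 claim attention once more. What lengths and bond orders do the two new bonds have past the transition state? The point at 97% of the stretch of the path in which the bonds change has an electronic energy at B3LYP-D3(BJ)/def2-SVP in the gas phase of 50.0 kcal/mol below the complex of the two partners, with 1.52 Å for C4-C6 (bond order 0.97), 1.59 Å for N1-C9 (1.00).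

The path goes on beyond the point at 97% of that stretch: the energy there is still 11.8 kcal/mol above the minimum at the product end of the path. In the calculation the step has a -61.8 kcal/mol reaction energy at B3LYP-D3(BJ)/def2-SVP in the gas phase, in electronic energy, between the minima at the two ends of the path.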